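We start from what stands on the board, `COC(OC)/[CH:8]=[CH:1]/[CH2:6][O:2][C:7]#[N:5]>>COC(OC)[C@@H:8]([CH:1]=[CH2:6])[N:5]=[C:7]=[O:2]`. On the left we have an allyl cyanate: a dimethyl acetal carbon sits at one end of a trans double bond, and the methylene group at the other end carries oxygen bound to a cyano carbon. On the right an isocyanate nitrogen sits next to the acetal, beside a vinyl group. N5-C8 forms, O2-C6 breaks, and the reacting atoms make a ring of six at the transition state.

The Wiberg bond orders (IAO basis, at B3LYP-D3(BJ)/def2-SVP) of the bonds that change, each at the reactant end of the path, at the transition state and at the product end: N5-C8 0.00, 0.18, 0.96; O2-C6 0.85, 0.34, 0.00; C7-O2 1.18, 1.52, 1.88; C6-C1 1.04, 1.42, 1.97; N5-C7 2.75, 2.38, 1.99; C1-C8 1.91, 1.53, 1.00.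

O2-C6 is the link between the allylic methylene carbon and the cyanate oxygen, while N5-C8 joins the terminal nitrogen to the alkene carbon next to the acetal; in the calculation, among the bonds that form or break the one furthest along at the transition state is O2-C6, which breaks, at 60% of its change in bond order; the one least far along is N5-C8, which forms, at 19%. O2-C6 makes up 62% of the stretching of the two forming and breaking bonds in the transition state's imaginary mode (284i cm-1): the largest share.

In e, and once more in the order reactant end of the path, transition state, product end, the labelled atoms bear these IAO charges, at B3LYP-D3(BJ)/def2-SVP: N5 -0.32, -0.41, -0.31; C7 0.30, 0.36, 0.50; O2 -0.29, -0.38, -0.36; C6 -0.04, -0.11, -0.28; C1 -0.16, -0.17, -0.13; C8 -0.12, -0.01, 0.00.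

C8 is the alkene carbon that bears the dimethoxymethyl group and becomes the stereocentre carrying the isocyanate nitrogen; the optimised structures show that the largest shift toward positive charge among the labelled atoms on the way to the transition state is C8's: 0.11 e. About half of the shift in charge on the labelled atoms is done by the transition state. At C8 two of the changing bonds end, the new one to N5 and the old alkene bond to C1, and added up over the changing bonds that end at one atom, the Wiberg orders at the reactant end of the path, at the transition state and at the product end come to: C8 (N5-C8 and C1-C8): 1.91, 1.71, 1.96, lowest at the transition state.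

For the passage of the cyanate group across the allyl unit we obtain a barrier of 18.8 kcal/mol in electronic energy above the reactant at its lowest located minimum at ωB97M-V/def2-TZVP//B3LYP-D3(BJ)/def2-SVP in the gas phase.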